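The reactant `C1CC1[CH2:6][C:7](=[O:3])[N-:5][Cl:9]` is an anion with a formal negative charge on N5. N5 carries the chlorine atom Cl9 and is bonded to the carbonyl carbon C7. C7 bears the oxygen O3 and the methylene carbon C6. The remaining substituent is a ring of three carbon atoms. That ring is attached to C6, and it is drawn alike on both sides of the arrow. The step as a whole is `C1CC1[CH2:6][C:7](=[O:3])[N-:5][Cl:9]>>C1CC1[CH2:6][N:5]=[C:7]=[O:3].[Cl-:9]`. On the product side, C6 is bonded to N5, N5 is doubly bonded to C7, C7 is doubly bonded to O3, and Cl9 stands alone as the chloride ion.

As drawn, from left to right, this step is a Hofmann rearrangement of an N-haloamide anion to an isocyanate and a halide ion.

Reading the two sides against each other, two bonds break and one forms. C6-C7 breaks, and N5-Cl9 breaks, which sets the chlorine free as the chloride ion. C6-N5 forms, so the methylene carbon ends up on the nitrogen that held the chlorine. C6 thus changes partner, from C7 to N5. C7-N5 is drawn single in the anion and double in the product, so that bond rises to a double bond. O3-C7 is drawn double on both sides.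

To follow the path, two conventions are needed. The level here is B3LYP-D3(BJ)/ma-def2-SVP (with p functions on hydrogen) in a conductor-like polarizable continuum model of water and the kind of energy electronic energy, save where another is named; a barrier is measured from the minimum at the reactant end of the path; the geometries were optimised in that medium too. By bond order is meant the Wiberg bond order in the IAO basis.

The atoms to watch are C6, C7, N5 and Cl9, and the three drawn changes among them are C6-N5, C6-C7 and N5-Cl9. 3% of the way along the stretch of the path in which the bonds change the electronic energy at B3LYP-D3(BJ)/ma-def2-SVP (with p functions on hydrogen) in a conductor-like polarizable continuum model of water lies 4.6 kcal/mol above the minimum at the reactant end of the path; C6-N5 measures 2.33 Å (bond order 0.04), C6-C7 measures 1.57 Å (0.89), N5-Cl9 measures 2.02 Å (0.81).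

Where does the transition state lie along this stretch? 37% of the stretch of the path in which the bonds change lies before the transition state. How far have the bond changes come there? Judged by how far the bond changes have come at the transition state, 43% on average (under 40% early, over 60% late), the transition state is central; the per cent of the stretch says where it lies on the way, which is another measure.

Do the three drawn bonds change together or one after the other? Along the path C6-N5 lags behind N5-Cl9. In the calculation, N5-Cl9 has made half of its change by 30% of the stretch of the path in which the bonds change, C6-C7 has made half of its change by 44% of that stretch and C6-N5 has made half of its change by 57% of that stretch. Along the path the bonds change in one stage.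

The bond to look at next is N5-Cl9, beside C6-N5 and C6-C7. 37% of the way along the stretch of the path in which the bonds change the electronic energy at B3LYP-D3(BJ)/ma-def2-SVP (with p functions on hydrogen) in a conductor-like polarizable continuum model of water lies 13.2 kcal/mol above the minimum at the reactant end of the path; C6-N5 measures 2.11 Å (bond order 0.25), C6-C7 measures 1.72 Å (0.59), N5-Cl9 measures 2.46 Å (0.30). The path goes on beyond the point at 37% of that stretch: the energy there is still 58.9 kcal/mol above the minimum at the product end of the path. The step as a whole carries a reaction energy between the minima at the two ends of the path, in electronic energy at B3LYP-D3(BJ)/ma-def2-SVP (with p functions on hydrogen) in a conductor-like polarizable continuum model of water that comes to -45.7 kcal/mol.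

How high is the climb between the two ends of the path? The calculation gives a 13.2 kcal/mol barrier above the minimum at the reactant end of the path, in electronic energy at B3LYP-D3(BJ)/ma-def2-SVP (with p functions on hydrogen) in a conductor-like polarizable continuum model of water, and beside it stands a 20.3 kcal/mol barrier above the minimum at the reactant end of the path, in electronic energy at ωB97M-V/def2-TZVP//B3LYP-D3(BJ)/ma-def2-SVP (with p functions on hydrogen) in a conductor-like polarizable continuum model of water.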